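In `c1ccc(O/[CH:1]=[CH:2]/[CH2:3][N:6]=[N+:9]=[N-:5])cc1>>c1ccc(O[C@@H:1]([N:5]=[N+:9]=[N-:6])[CH:2]=[CH2:3])cc1` the bond to make is N5-C1, and the bond to break is N6-C3. As drawn, from left to right, this step is a [3,3]-sigmatropic shift of an allylic azide (Winstein rearrangement). The left-hand molecule is an allylic azide built on a chain of three carbons, C1, C2 and C3. C1 carries a phenoxy group and one hydrogen, and a double bond, drawn trans, joins it to C2. C2 carries one hydrogen. C3 is a methylene group, and it holds the azide through N6. In that azide N6 is the inner nitrogen, N9 is the central one with the formal plus charge, and N5 is the outer end with the formal minus charge. The right-hand molecule is also an allylic azide, and here the azide stands on C1, the carbon that bears the phenoxy group. N5 is now the inner nitrogen and N6 the outer end, with the formal minus charge on N6. C2-C1 drops to a single bond, and C3-C2 rises to a double bond. That makes C3 the terminal methylene of a vinyl group. C1 now carries four different groups: hydrogen, phenoxy, azide and vinyl. It is a stereocentre, drawn as one of its two mirror forms. Only the level of the energy changes: the geometries are those of B3LYP-D3(BJ)/def2-SVP; the comparison is of electronic energies in the gas phase; a reaction energy is the difference between the reactant and the product, each at its lowest located minimum. This step's reaction energy is 0.6 kcal/mol at B3LYP-D3(BJ)/def2-SVP and -0.8 kcal/mol at ωB97M-V/def2-TZVP: the reaction energy shifts by -1.4 kcal/mol; the two levels give the reaction energy opposite signs. For this class (108 counted steps), the shift has its median at -1.6 kcal/mol; -2.5 kcal/mol to -0.5 kcal/mol holds eight of ten; this step is among those counted and lies inside that span. Given a further step of the class, take 1.6 kcal/mol off its reaction energy at B3LYP-D3(BJ)/def2-SVP to estimate the one at ωB97M-V/def2-TZVP; the margin is 1.1 kcal/mol, as far as that span reaches from the median; such a margin covers the move from one level to the other and says nothing of the error left at the second. For this step the rule yields 0.6 kcal/mol less 1.6 kcal/mol, that is -1.0 kcal/mol; the value computed at ωB97M-V/def2-TZVP is -0.8 kcal/mol, a gap of 0.2 kcal/mol, inside the margin.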